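`C[Se@:2](=[O:1])[C@:8]1(CC#N)CCCCC[CH2:6]1`

Can you walk me through this reaction, bond by bond, from the selenium compound to what comes out?

Gladly. Begin with the ring of five atoms in which the bonds change: O1, Se2, C8, C6 and H6. Here is the reaction as drawn, with those atoms labelled, except the hydrogen: `C[Se@:2](=[O:1])[C@:8]1(CC#N)CCCCC[CH2:6]1>>C[Se:2][OH:1].N#CC[C:8]1=[CH:6]CCCCC1`. The step drawn here, read from left to right, is a selenoxide syn elimination.

Now read the structures. In the reactant, `C[Se@](=O)C1(CC#N)CCCCCC1`, Se2 carries a methyl group, a double bond to O1, and a single bond to C8. C8 belongs to a seven-membered carbon ring and also bears a side chain, a methylene group ending in the cyano group. C6 is the ring neighbour of C8, and H6 stands on C6. On the right of the arrow are two molecules. The first, `C[Se:2][OH:1]`, holds Se2, O1 and H6 along with the methyl group, and the second, `N#CC[C:8]1=[CH:6]CCCCC1`, keeps the seven-membered ring and the side chain. Comparing the two sides: H6-O1 forms, H6-C6 breaks, and C8-Se2 breaks. C6-C8 rises to a double bond, and Se2-O1 drops to a single bond.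

Several things are open, and we take them as the path reaches them. Two conventions come in here. Unless something else is named, an energy here is an electronic energy at B3LYP-D3(BJ)/def2-SVP in the gas phase and a barrier is counted from the minimum at the reactant end of the path. The bond orders are of Wiberg's kind, in the IAO basis and the charges are IAO charges.

Look at H6 and at C8-Se2. At 3% of the stretch of the path in which the bonds change, the electronic energy at B3LYP-D3(BJ)/def2-SVP in the gas phase is 1.9 kcal/mol above the minimum at the reactant end of the path, with H6-O1 at 2.05 Å (bond order 0.05), H6-C6 at 1.11 Å (0.89), C8-Se2 at 2.17 Å (0.73).

Where on the path does the transition state lie? The transition state lies at 48% of the stretch of the path in which the bonds change. How high does the barrier stand? The calculation gives a barrier that comes to 12.2 kcal/mol above the minimum at the reactant end of the path, in electronic energy at B3LYP-D3(BJ)/def2-SVP in the gas phase. Beside it stands a barrier that comes to 20.9 kcal/mol above the minimum at the reactant end of the path, in electronic energy at ωB97M-V/def2-TZVP//B3LYP-D3(BJ)/def2-SVP in the gas phase.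

At that saddle point, which has come further, H6-C6 or H6-O1? At the transition state, H6-C6 and H6-O1 are about equally far along. Do these two bonds change together or one after the other? Along the path H6-C6 and H6-O1 change together. And at which place in the stretch does each of the three drawn bonds reach the midpoint of its change? H6-O1 reaches half of its change at 50% of the stretch of the path in which the bonds change, H6-C6 reaches half of its change at 49% of that stretch, and C8-Se2 reaches half of its change at 49% of that stretch. How far have the three bonds come at the transition state, taken by bond order? Early or late is judged here by the bond orders: on average the three forming and breaking bonds have come 44% of their way at the transition state (early under 40%, late over 60%), which makes it central; the place on the way, in per cent of the stretch, is a second measure. The path has a single stage.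

Now look again at H6-O1, H6-C6 and C8-Se2. At 77% of the stretch of the path in which the bonds change, the electronic energy at B3LYP-D3(BJ)/def2-SVP in the gas phase is 2.2 kcal/mol below the minimum at the reactant end of the path, with H6-O1 at 0.99 Å (bond order 0.79), H6-C6 at 1.86 Å (0.08), C8-Se2 at 2.79 Å (0.10). The point at 77% of that stretch is not the path's end: its energy stands 9.7 kcal/mol above the minimum at the product end of the path. The calculation finds a reaction energy that comes to -11.9 kcal/mol between the minima at the two ends of the path, in electronic energy at B3LYP-D3(BJ)/def2-SVP in the gas phase.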